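`CC[C:8](=[O:1])/[CH:9]=[C:6](/C)[O:4][C:2](=O)c1ccccc1Cl`

By what path does the chlorobenzoyl group of this enol ester pass from O4 to O1, and what does the passage cost?

C2 is the carbonyl carbon of the chlorobenzoyl group, and in the reactant it is bonded to O4. O4 sits on C6, which carries a methyl group and a double bond to C9. C9 is bonded to C8, which carries an ethyl group and the ketone oxygen O1. The reaction as drawn is `CC[C:8](=[O:1])/[CH:9]=[C:6](/C)[O:4][C:2](=O)c1ccccc1Cl>>CC/[C:8]([O:1][C:2](=O)c1ccccc1Cl)=[CH:9]/[C:6](C)=[O:4]`. O1-C2 forms and O4-C2 breaks. Along the chain between the two oxygens, O1-C8 drops to a single bond, C8-C9 rises to a double bond, C9-C6 drops to a single bond and C6-O4 rises to a double bond.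

As drawn, from left to right, this step is a 1,5-shift of an acyl group between the two oxygens of an enol ester of a 1,3-dicarbonyl compound.

The forecaster reasoned that the two ends differed only by ethyl against methyl, so they should be almost equal in energy and the transition state should lie near the middle of the path. The forecaster thought the attack of O1 on C2 the harder part, so O1-C2 should change before O4-C2. The forecaster expected no intermediate, and it expected a path of one stage. The forecaster reasoned that a tetrahedral carbon at C2 would cost conjugation and would demand partial charge separation, and it turned this into a figure for the barrier.

Now to the calculation. What follows is electronic energy at B3LYP-D3(BJ)/def2-SVP in the gas phase wherever nothing else is named, with each barrier counted from the minimum at the reactant end of the path. The charges are IAO charges and the bond orders are of Wiberg's kind, in the IAO basis.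

Take C2 and its two oxygens, O1 and O4: at 2% of the stretch of the path in which the bonds change the electronic energy at B3LYP-D3(BJ)/def2-SVP in the gas phase is 3.1 kcal/mol above the minimum at the reactant end of the path, with O1-C2 at 2.32 Å (bond order 0.07), O4-C2 at 1.40 Å (0.92).

Where does the transition state lie? The transition state comes at 51% of the stretch of the path in which the bonds change. How do C2 and its two oxygens stand there? At 51% of the stretch of the path in which the bonds change the electronic energy at B3LYP-D3(BJ)/def2-SVP in the gas phase is 12.1 kcal/mol above the minimum at the reactant end of the path, with O1-C2 at 1.67 Å (bond order 0.54), O4-C2 at 1.67 Å (0.54). The blind forecast that the transition state would be central holds: judged by how far the bond changes have come, the transition state is central.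

The climb to that saddle point comes out as a 12.1 kcal/mol barrier in electronic energy above the minimum at the reactant end of the path at B3LYP-D3(BJ)/def2-SVP in the gas phase. Beside it stands a 12.6 kcal/mol barrier in electronic energy above the minimum at the reactant end of the path at ωB97M-V/def2-TZVP//B3LYP-D3(BJ)/def2-SVP in the gas phase. On the height of the saddle point, the blind forecast of 27.0 kcal/mol for the barrier in electronic energy above the minimum at the reactant end of the path at B3LYP-D3(BJ)/def2-SVP in the gas phase lies 14.9 kcal/mol over the calculated value.

And do O1-C2 and O4-C2 change together or one after the other? The blind forecast that O1-C2 would change before O4-C2 along the path stays open: the calculation does not settle it. Bond by bond, O1-C2 is half changed at 49% of the stretch of the path in which the bonds change, and O4-C2 is half changed at 53% of that stretch.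

As for the shape of the path, the blind forecast that the path would run in one stage holds: the path has a single stage.

Turning again to C2 with O1 and O4, at 97% of the stretch of the path in which the bonds change the electronic energy at B3LYP-D3(BJ)/def2-SVP in the gas phase is 3.1 kcal/mol above the minimum at the reactant end of the path, with O1-C2 at 1.40 Å (bond order 0.92), O4-C2 at 2.32 Å (0.08). At 97% of that stretch the path is not yet at its end: the energy there lies 2.6 kcal/mol above the minimum at the product end of the path. The step has a reaction energy in electronic energy between the minima at the two ends of the path at B3LYP-D3(BJ)/def2-SVP in the gas phase that comes to 0.5 kcal/mol.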